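Student: When someone quotes the barrier of this cycloaddition, which number do they mean?

Tutor: Start with the drawn structures, `F/[CH:2]=[CH:7]/[CH:5]=[CH2:3].COC(=O)[C:6](Br)=[CH2:9]>>COC(=O)[C@:6]1(Br)[C@@H:2](F)[CH:7]=[CH:5][CH2:3][CH2:9]1`. The diene `[CH2:3]=[CH:5]/[CH:7]=[CH:2]/F` carries a fluorine on its end carbon C2, while the other end, C3, is a plain methylene. In the alkene `[CH2:9]=[C:6](Br)C(=O)OC`, C6 bears both a bromine and the methyl ester group, and C9 is a methylene end. C3-C9 forms and C2-C6 forms. C5-C7 rises to a double bond, while C2-C7, C3-C5 and C6-C9 drop to single bonds. The product is a cyclohexene with fluorine and bromine on neighbouring ring carbons.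

From the structures alone, the forecaster reasoned that the ester group should pull electron density from the alkene and ease the addition. It thought that fluorine on the diene end would work mildly against this. The forecaster argued that joining the two substituted carbons would cost something at the saddle point, so the barrier was expected to lie somewhat above that of an unsubstituted diene with an acrylate. For the reaction energy, the forecaster reasoned that trading two pi bonds for two sigma bonds should release much energy, and it thought that the quaternary C6 and the neighbouring fluorine would take some of that back.

Now a convention is needed: barriers are counted from the separated molecules; unless something else is named they are given in electronic energy, in the gas phase, at ωB97M-V/def2-TZVP//B3LYP-D3(BJ)/def2-SVP. For the exo saddle point the calculation gives a barrier of 16.4 kcal/mol in electronic energy above the separated molecules at ωB97M-V/def2-TZVP//B3LYP-D3(BJ)/def2-SVP in the gas phase. On that height: the blind forecast of 19.0 kcal/mol for the barrier in electronic energy above the separated molecules at ωB97M-V/def2-TZVP//B3LYP-D3(BJ)/def2-SVP in the gas phase lies 2.6 kcal/mol over the calculated value. The step ends at a reaction energy in electronic energy between the separate, relaxed molecules of the two sides at ωB97M-V/def2-TZVP//B3LYP-D3(BJ)/def2-SVP in the gas phase that comes to -48.9 kcal/mol. The blind forecast of -34.0 kcal/mol for the reaction energy in electronic energy between the separate, relaxed molecules of the two sides at ωB97M-V/def2-TZVP//B3LYP-D3(BJ)/def2-SVP in the gas phase lies 14.9 kcal/mol over the calculated value.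

The starting point of the count is the next choice. The two partners can form a complex, and from there the same saddle point has a barrier of 19.5 kcal/mol in electronic energy above the complex of the two partners at ωB97M-V/def2-TZVP//B3LYP-D3(BJ)/def2-SVP in the gas phase. At the geometry's own level, counted from the complex of the two partners the barrier in electronic energy at B3LYP-D3(BJ)/def2-SVP in the gas phase is 4.9 kcal/mol higher than counted from the separated molecules. One caution: in a basis of this size each partner borrows the other's basis functions once the two are close, which lowers the complex and the transition state by a few kcal/mol against the separated molecules (basis-set superposition).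

Then comes the level of theory on fixed geometries: keeping the structures of the saddle point and of the minima on both sides as B3LYP-D3(BJ)/def2-SVP gave them, the barrier in electronic energy above the separated molecules in the gas phase is 9.1 kcal/mol at B3LYP-D3(BJ)/def2-SVP, 8.5 kcal/mol at B3LYP-D3(BJ)/6-31G(d), 13.4 kcal/mol at B3LYP-D3(BJ)/def2-TZVP, 13.6 kcal/mol at ωB97X-D/def2-SVP and 16.4 kcal/mol at ωB97M-V/def2-TZVP. Taking the shifts one at a time, set against B3LYP-D3(BJ)/def2-SVP, B3LYP-D3(BJ)/6-31G(d)//B3LYP-D3(BJ)/def2-SVP moves the barrier, counted from the separated molecules, by 0.6 kcal/mol, which counts as about the same, both in electronic energy in the gas phase. With the triple-zeta basis, set against B3LYP-D3(BJ)/def2-SVP, B3LYP-D3(BJ)/def2-TZVP//B3LYP-D3(BJ)/def2-SVP raises the barrier, counted from the separated molecules, by 4.3 kcal/mol, both in electronic energy in the gas phase. With the other functional, set against B3LYP-D3(BJ)/def2-SVP, ωB97X-D/def2-SVP//B3LYP-D3(BJ)/def2-SVP raises the barrier, counted from the separated molecules, by 4.5 kcal/mol, both in electronic energy in the gas phase.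

The medium remains. For acetonitrile, going from the gas phase to the SMD (solvation model based on density) continuum model of acetonitrile at B3LYP-D3(BJ)/def2-SVP, in electronic energy, moves the barrier, counted from the separated molecules, by 0.5 kcal/mol, which counts as about the same. For toluene, going from the gas phase to the SMD (solvation model based on density) continuum model of toluene at B3LYP-D3(BJ)/def2-SVP, in electronic energy, moves the barrier, counted from the separated molecules, by 0.2 kcal/mol, which counts as about the same.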